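The bonds to make and break stand in `c1cc(CNc2nc(ccc2)C)c2c([c:6]1[O-:4])nccc2.[CH3:1][Br:9]>>c1c[c:6](c2ncccc2c1CNc1cccc(n1)C)[O:4][CH3:1].[Br-:9]`: O4-C1 forms and C1-Br9 breaks. Reading the drawing, O4 is the negatively charged oxygen on ring carbon C6 of the substrate, and C1 is the methyl carbon of the bromomethane, bonded to Br9. In the product O4 carries that methyl group and Br9 stands alone as bromide. What happens here is a substitution of halide by an aryloxide.

Before I quote a barrier for this to anyone, I want to know what the word covers. How high is the saddle point? In which kind of energy? Counted from what?

For the numbers here, barriers start from the separated molecules, in gas-phase electronic energy, if nothing else is said. A neural network potential named OrbMol v2 provided the energies and coordinates. For this step the calculation comes to a barrier of 2.5 kcal/mol, in electronic energy, above the separate molecules. The path started from one starting conformer.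

Free energy is the next kind to look at, and soft vibrations get special handling in it. The treatment of low modes after Grimme gives each vibration an entropy between that of a harmonic oscillator and that of a free rotor, closer to the rotor the softer the vibration, while zero-point energy and enthalpy stay harmonic. The barrier counted from the isolated molecules goes up by 11.9 kcal/mol when free energy (298 K and 1 atm, Grimme's treatment of low modes) is used instead of electronic energy. The same saddle point now carries a barrier of 14.4 kcal/mol, in free energy, above the isolated molecules.

Then there is the question of where the count begins. Two partners offer two choices: the molecules apart, or the pair held together. From the partners' complex the electronic barrier is 11.5 kcal/mol higher than from the separate molecules. Taken that way, the saddle point stands at a barrier of 14.0 kcal/mol, in electronic energy, above the two partners' complex. Its free-energy counterpart is a barrier of 15.1 kcal/mol, in free energy, above the partners' complex. The potential was built to copy ωB97M-V with def2-TZVPD.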